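`C[N+:4](=[CH2:10])[CH-:6]/[CH:8]=[C:3](/Cl)[CH3:5]`

In the drawn reactant, N4 carries a methyl group, the methylene carbon C10 through a double bond, and C6, which bears the formal negative charge. The formal positive charge stands on N4. C6 is joined to C8, and C8 is joined by a double bond to C3. C3 bears a chlorine atom and the methyl carbon C5, and H5 is one of the hydrogens on C5. The reaction as drawn is `C[N+:4](=[CH2:10])[CH-:6]/[CH:8]=[C:3](/Cl)[CH3:5]>>C[N:4]([CH3:10])/[CH:6]=[CH:8]\[C:3](Cl)=[CH2:5]`. As drawn, from left to right, this step is a [1,6] shift of hydrogen from a methyl group, cis to the dipole on the far carbon of the vinyl group, to the methylene end of a vinyl azomethine ylide, giving an N-methyl-1-aminodiene.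

The drawn structures name the bond changes. H5-C10 forms and H5-C5 breaks. C5-C3 rises to a double bond, C3-C8 drops to a single bond, C8-C6 rises to a double bond, and N4-C10 drops to a single bond. The formal charges on N4 and C6 are gone in the product, and the chlorine atom stays on C3. How high is the barrier of this step? How far does that number move from one kind of energy to the next? From which point is it counted?

A convention comes first: the level is ωB97M-V/def2-TZVP//B3LYP-D3(BJ)/def2-SVP in the gas phase, the energies are given in electronic energy and a barrier is counted from the reactant at its lowest located minimum, unless something else is named. For the saddle point of this step, the calculation gives an 8.8 kcal/mol barrier above the reactant at its lowest located minimum, in electronic energy at ωB97M-V/def2-TZVP//B3LYP-D3(BJ)/def2-SVP in the gas phase.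

The kinds of energy can now be taken in turn, starting from the bare electronic energy. Zero-point energy is the vibrational energy that a molecule retains even in its lowest vibrational state. With this term included, the step has a 7.2 kcal/mol barrier above the reactant at its lowest located minimum, in electronic energy with zero-point energy at ωB97M-V/def2-TZVP//B3LYP-D3(BJ)/def2-SVP in the gas phase. At B3LYP-D3(BJ)/def2-SVP in the gas phase, electronic energy with zero-point energy in place of electronic energy lowers the barrier, counted from the reactant at its lowest located minimum, by 1.6 kcal/mol. Enthalpy is the next kind, and here the step has a 6.2 kcal/mol barrier above the reactant at its lowest located minimum, in enthalpy at ωB97M-V/def2-TZVP//B3LYP-D3(BJ)/def2-SVP in the gas phase. At B3LYP-D3(BJ)/def2-SVP in the gas phase, enthalpy in place of electronic energy lowers the barrier, counted from the reactant at its lowest located minimum, by 2.6 kcal/mol. The next kind is free energy, where the step has an 8.7 kcal/mol barrier above the reactant at its lowest located minimum, in free energy (harmonic, 1 atm) at ωB97M-V/def2-TZVP//B3LYP-D3(BJ)/def2-SVP in the gas phase. At B3LYP-D3(BJ)/def2-SVP in the gas phase, free energy (harmonic, 1 atm) in place of electronic energy moves the barrier, counted from the reactant at its lowest located minimum, by 0.1 kcal/mol: the two values count as about the same. With the low modes treated after Grimme, the step has an 8.3 kcal/mol barrier above the reactant at its lowest located minimum, in free energy (low modes after Grimme, 1 atm) at ωB97M-V/def2-TZVP//B3LYP-D3(BJ)/def2-SVP in the gas phase. At B3LYP-D3(BJ)/def2-SVP in the gas phase, free energy (low modes after Grimme, 1 atm) in place of electronic energy moves the barrier, counted from the reactant at its lowest located minimum, by 0.5 kcal/mol: the two values count as about the same. The standard state comes last. For the molar standard state, the harmonic treatment leaves an 8.7 kcal/mol barrier above the reactant at its lowest located minimum, in free energy (harmonic, 1 M) at ωB97M-V/def2-TZVP//B3LYP-D3(BJ)/def2-SVP in the gas phase. The low-mode treatment, in the same standard state, leaves an 8.3 kcal/mol barrier above the reactant at its lowest located minimum, in free energy (low modes after Grimme, 1 M) at ωB97M-V/def2-TZVP//B3LYP-D3(BJ)/def2-SVP in the gas phase.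

The zero of the count remains open. All barriers so far start from the reactant at its lowest located minimum. The minimum at the reactant end of the path is a starting point of its own. Counted from there, the step has a 6.0 kcal/mol barrier above the minimum at the reactant end of the path, in electronic energy at ωB97M-V/def2-TZVP//B3LYP-D3(BJ)/def2-SVP in the gas phase.

What remains is where the step leads. The step has a reaction energy of -26.0 kcal/mol between the minima at the two ends of the path, in electronic energy at ωB97M-V/def2-TZVP//B3LYP-D3(BJ)/def2-SVP in the gas phase. The path has a reaction energy of -22.4 kcal/mol between the minima at the two ends of the path, in electronic energy at B3LYP-D3(BJ)/def2-SVP in the gas phase.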